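I start with what the forecaster could see. It could see the structures and the list of bonds that change. It could see no number of the calculation. So I read the structures the same way.

Partner A is `C=[CH:8][CH3:3]`, which bears H8, C3, H3 and C8, and partner B is `[CH2:5]=[CH:7]C=O`, which bears C5 and C7. Partner A gives up H8 from C8 and H3 from C3. Partner B takes H8 at C7 and H3 at C5. I write the changes down. H8-C7 and H3-C5 form. C8-H8 and C3-H3 break. C3-C8 rises to a double bond, and C7-C5 drops to a single bond. The six atoms H8, C7, C5, H3, C3 and C8 make up the ring at the transition state. The carbonyl group stands next to C7 and stays as drawn on both sides.

Now the forecast, told briefly. The forecaster reasoned that breaking C8-H8 would be costly. It expected the product with its cumulated double bonds to give back little. It thought the carbonyl group would only partly make up for that. The forecaster concluded that the step would be uphill. It reasoned that C3-H3 should give way easily but that C8-H8 should resist. The forecaster argued that moving both hydrogens at once would be the source of the barrier. It guessed a figure for that barrier. It reasoned that an uphill step should have a transition state resembling the products. The forecaster expected C3-H3 to be stretched and H3-C5 to be short already. It thought the carbonyl group would help H3 arrive at C5. The forecaster guessed a length for each of these two bonds. It concluded that the transition state should be late.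

Now I turn to the calculation and take the energies. The level is ωB97M-V/def2-TZVP//B3LYP-D3(BJ)/def2-SVP in the gas phase and the energies are given in electronic energy, unless something else is named; a barrier is counted from the complex of the two partners. The path runs in one stage. Across the step the calculation gives a 10.6 kcal/mol reaction energy in electronic energy between the minima at the two ends of the path at ωB97M-V/def2-TZVP//B3LYP-D3(BJ)/def2-SVP in the gas phase. For the climb I take one side figure, a barrier in electronic energy above the separated molecules at B3LYP-D3(BJ)/def2-SVP in the gas phase that comes to 48.4 kcal/mol. The figure I commit to is a barrier in electronic energy above the complex of the two partners at ωB97M-V/def2-TZVP//B3LYP-D3(BJ)/def2-SVP in the gas phase that comes to 60.5 kcal/mol. The blind forecast of 51.0 kcal/mol for the barrier in electronic energy above the complex of the two partners at ωB97M-V/def2-TZVP//B3LYP-D3(BJ)/def2-SVP in the gas phase lies 9.5 kcal/mol under the calculated value.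

Next, the price of reshaping each molecule. The electronic distortion energy of partner A at B3LYP-D3(BJ)/def2-SVP in the gas phase, 68.7 kcal/mol, is larger than that of partner B, 18.4 kcal/mol. Against that cost stands an electronic interaction energy of -38.8 kcal/mol between the two distorted partners at the transition state at B3LYP-D3(BJ)/def2-SVP in the gas phase. I also want the frontier orbitals. The gap from the HOMO of partner A to the LUMO of partner B at B3LYP-D3(BJ)/def2-SVP, 5.0 eV, is smaller than the gap from the HOMO of partner B to the LUMO of partner A at B3LYP-D3(BJ)/def2-SVP, 7.6 eV.

On to the geometry, beginning with the hydrogen H3 and the bond it leaves. The optimised structure starts with C3-H3 measuring 1.10 Å at the reactant end of the path and has C3-H3 measuring 1.56 Å at the transition state. The forecast of 1.42 Å for C3-H3 is 0.14 Å shorter than the calculated value.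

I cross the ring with H3 to its new partner. The bond ends as H3-C5 measuring 1.10 Å at the product end of the path, and the saddle region has H3-C5 measuring 1.24 Å at the transition state. The forecast of 1.35 Å for H3-C5 is 0.11 Å longer than the calculated value.

The other hydrogen is H8. For this transfer the computed geometry has C8-H8 measuring 1.29 Å and H8-C7 measuring 1.45 Å.

Lengths are one measure, and I want a second one. Bond orders are Wiberg bond orders in the IAO basis and charges are IAO charges, at B3LYP-D3(BJ)/def2-SVP. Around H3 I find C3-H3 with a bond order of 0.31 at the transition state and H3-C5 with a bond order of 0.64. Around H8 I find C8-H8 with a bond order of 0.52 and H8-C7 with a bond order of 0.39. The carbon skeleton of the ring has C3-C8 with a bond order of 1.38 and C7-C5 with a bond order of 1.24.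

That leaves the position on the path, so I go bond by bond. C3-H3 has covered 67% of the way to its product bond order, and H3-C5 has covered 66% of the way to its product bond order. C8-H8 has covered 44% of the way to its product bond order, and H8-C7 has covered 42% of the way to its product bond order. On average the four forming and breaking bonds stand at 55% of their change in bond order. The blind forecast that the transition state would be late does not hold: this is a central transition state.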